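`CC(=O)/[CH:7]=[N+:5](/C)[O-:6].CC(C)(C)[C:2]#[CH:3]`

Start with five atoms, C7, N5, O6, C2 and C3: they make up the ring in which the bonds change, so keep your eye on them throughout. Here is the reaction as drawn, with those labels on the atoms: `CC(=O)/[CH:7]=[N+:5](/C)[O-:6].CC(C)(C)[C:2]#[CH:3]>>CC(=O)[C@@H:7]1[N:5](C)[O:6][C:2](C(C)(C)C)=[CH:3]1`. As drawn, from left to right, this step is a 1,3-dipolar cycloaddition of a nitrone to an alkyne.

Read the left side with me. In the left-hand molecule C7 carries one hydrogen and a carbonyl group, and a double bond joins C7 to N5. N5 bears a methyl group and a positive formal charge, and it is bonded to O6, which bears a negative formal charge. So you have a chain of three atoms, C7, N5 and O6, that ends at C7 and at O6. In the other molecule a triple bond joins C2 to C3. C3 carries one hydrogen, and C2 carries the tert-butyl group.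

Now read the right side. You find a new bond C7-C3 and a new bond O6-C2, and those two bonds close the ring. C7-N5 drops to a single bond. C3-C2 is drawn double there, where the left side has it triple. N5-O6 is drawn single on both sides, and the formal charges are gone. C7 keeps its hydrogen and its carbonyl group, C2 keeps the tert-butyl group, C3 keeps its hydrogen and N5 keeps its methyl group.

Now to the numbers, and you need their terms. The setting, unless another is named: electronic energy, B3LYP-D3(BJ)/def2-SVP, the gas phase, with a barrier measured from the complex of the two partners. By bond order is meant the Wiberg bond order in the IAO basis, by charge the IAO charge.

Walk the path with me from the reactant end, and watch the two pairs C7 and C3, O6 and C2. 3% of the way along the stretch of the path in which the bonds change, the electronic energy at B3LYP-D3(BJ)/def2-SVP in the gas phase lies 7.2 kcal/mol above the complex of the two partners; C7-C3 measures 2.61 Å (bond order 0.06), O6-C2 measures 2.52 Å (0.07).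

Where does the transition state lie? The transition state lies at 39% of the stretch of the path in which the bonds change. How high is it? The calculation gives a 15.0 kcal/mol barrier at B3LYP-D3(BJ)/def2-SVP in the gas phase, in electronic energy, above the complex of the two partners. Beside that barrier stands a 17.0 kcal/mol barrier at ωB97M-V/def2-TZVP//B3LYP-D3(BJ)/def2-SVP in the gas phase, in electronic energy, above the complex of the two partners.

How far have the bond changes come at that transition state? Judged by how far the bond changes have come at the transition state, 31% on average (under 40% early, over 60% late), the transition state is early; the per cent of the stretch says where it lies on the way, which is another measure. Along the path the bonds change in one stage.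

Now look past the saddle point, at C7-C3 and O6-C2 once more. 75% of the way along the stretch of the path in which the bonds change, the electronic energy at B3LYP-D3(BJ)/def2-SVP in the gas phase lies 7.6 kcal/mol below the complex of the two partners; C7-C3 measures 1.68 Å (bond order 0.86), O6-C2 measures 1.79 Å (0.72). The path goes on beyond the point at 75% of that stretch: the energy there is still 33.3 kcal/mol above the minimum at the product end of the path. The step as a whole has a -40.9 kcal/mol reaction energy at B3LYP-D3(BJ)/def2-SVP in the gas phase, in electronic energy, between the minima at the two ends of the path.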